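Bonds to track in `O=[C:2]1[CH2:7][C@@:6](c2ccccc2)(c2ccc(F)cc2)[O:8]1>>O=[C:2]=[O:8].Fc1ccc([C:6](c2ccccc2)=[CH2:7])cc1`, by label: C7-C2 and C6-O8 break. As drawn, from left to right, this step is a loss of carbon dioxide from a beta-lactone ([2+2] cycloreversion to an alkene).

Left side first, for when I come back to this. The reactant `O=[C:2]1[CH2:7][C@@:6](c2ccccc2)(c2ccc(F)cc2)[O:8]1` has a four-membered ring made of C2, C7, C6 and O8. C2 is the carbonyl carbon, double-bonded to an oxygen outside the ring and singly bonded to O8 and C7. C7 is a methylene carbon with two hydrogens. C6 carries O8 and C7 inside the ring, and outside it two aryl groups: a plain phenyl and a phenyl with fluorine para to the point of attachment. That gives C6 four different groups, and it is a stereocentre, drawn with one defined configuration. The two bonds that break share no atom, and the ring is gone on the right side.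

The right side has two separate molecules. The first, `O=[C:2]=[O:8]`, is carbon dioxide, with C2 at its centre between the old carbonyl oxygen and O8. O8-C2 rises to a double bond. The second, `[CH2:7]=[C:6](c1ccccc1)c1ccc(F)cc1`, is an alkene with both aryl groups on C6 and a methylene end at C7. C7-C6 rises to a double bond. C6 now has three neighbours and is a trigonal alkene carbon, with the stereocentre gone. All three species are neutral as drawn.

Each reaction energy is taken between the separate, relaxed molecules of the two sides; both levels are run on one set of geometries, from B3LYP-D3(BJ)/def2-SVP; the comparison is of electronic energies in the gas phase. This step's reaction energy reads -12.1 kcal/mol at B3LYP-D3(BJ)/def2-SVP and -10.7 kcal/mol at ωB97M-V/def2-TZVP; the shift is +1.4 kcal/mol. For this class (172 counted steps), the median shift is +1.2 kcal/mol, with eight of ten between +0.3 kcal/mol and +1.7 kcal/mol; this step, one of those counted, lies inside that span. For a further step in this class, add 1.2 kcal/mol to its reaction energy at B3LYP-D3(BJ)/def2-SVP to estimate the one at ωB97M-V/def2-TZVP; 0.9 kcal/mol is the margin, that span's farthest reach from its median; such a margin covers the move from one level to the other and says nothing of the error left at the second. Worked on this step, -12.1 kcal/mol plus 1.2 kcal/mol makes -10.9 kcal/mol, where ωB97M-V/def2-TZVP gives -10.7 kcal/mol; the two values lie 0.2 kcal/mol apart, inside the margin.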